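The drawing comes first: `C=C/[CH:7]=[N+:6](\C)[CH2-:4].COC(=O)OC[C:2]#[CH:8]>>C=C[C@@H:7]1[N:6](C)[CH2:4][CH:8]=[C:2]1COC(=O)OC`. One partner is `C=C/[CH:7]=[N+:6](\C)[CH2-:4]`. C7 carries the vinyl group, C4 is a methylene end, and N6 between them carries a methyl group. The other partner is `COC(=O)OC[C:2]#[CH:8]`. C8 is the terminal alkyne carbon and carries a hydrogen, while C2 carries the chain. Two bonds form, C7-C2 and C4-C8. The product as drawn has a ring of five atoms.

Now I bring in the second alkyne: `COCC[C:2]#[CH:8]`. The first partner stays exactly as it was. In both alkynes C2 carries a methylene carbon, and the change sits on that methylene. A methoxycarbonyloxy group stands there in one member, a methoxymethyl group in the other. So the varied group stands one atom away from C2, which gains a bond. In the methoxycarbonyloxy member an oxygen is bonded directly to that methylene. In the methoxymethyl member a second methylene comes in between, and the ether oxygen is bonded to that.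

The forecaster expected the oxygen on the methylene to pull electron density out of the alkyne and lower its empty orbital. The forecaster reasoned that the ether oxygen would sit one carbon further off and pull more weakly. It expected the methoxycarbonyloxy member to have the lower barrier. The forecaster reasoned that neither chain would be conjugated with the triple bond, and it expected the gap to be small.

The setting, unless another is named: electronic energy, ωB97M-V/def2-TZVP//B3LYP-D3(BJ)/def2-SVP, the gas phase, with a barrier measured from the separated molecules. The blind forecast that the methoxycarbonyloxy member would have the lower barrier holds: the barrier in electronic energy above the separated molecules at ωB97M-V/def2-TZVP//B3LYP-D3(BJ)/def2-SVP in the gas phase for the methoxycarbonyloxy member, -3.0 kcal/mol, is lower than that for the methoxymethyl member, 1.6 kcal/mol. On the size of the gap, the blind forecast of 1.5 kcal/mol for the gap by which the methoxycarbonyloxy member would lie below the other, both barriers taken in electronic energy above the separated molecules at ωB97M-V/def2-TZVP//B3LYP-D3(BJ)/def2-SVP in the gas phase, came out 3.1 kcal/mol too small. I put the two members next to each other once more: the barrier in electronic energy above the separated molecules at ωB97M-V/def2-TZVP//B3LYP-D3(BJ)/def2-SVP in the gas phase of the methoxycarbonyloxy member lies 4.6 kcal/mol below that of the methoxymethyl member.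

I go to the transition states now. Charges are IAO charges and bond orders are Wiberg bond orders in the IAO basis, at B3LYP-D3(BJ)/def2-SVP. I note the position on the path: the transition state is early in both members. I check the forming bonds and the ends of the first partner: the two members are about the same in the mean share of their change in bond order that the two forming bonds have made, the charge on C7, the charge on C4 and the synchronicity, all at the transition state. That leaves the alkyne carbons. I look at C2, the carbon nearest the changed chain: the charge on C2 at the transition state of the methoxycarbonyloxy member, -0.10 e, is more negative than that at the transition state of the methoxymethyl member, -0.07 e. Then I look at C8, the terminal carbon: the charge on C8 at the transition state of the methoxymethyl member, -0.27 e, is more negative than that at the transition state of the methoxycarbonyloxy member, -0.23 e.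

Where does each step end? I find that the reaction energy in electronic energy between the separate, relaxed molecules of the two sides at ωB97M-V/def2-TZVP//B3LYP-D3(BJ)/def2-SVP in the gas phase for the methoxymethyl member, -82.2 kcal/mol, is higher than that for the methoxycarbonyloxy member, -86.7 kcal/mol. I take one more look at the barriers, this time from the geometry calculations: the barrier in electronic energy above the separated molecules at B3LYP-D3(BJ)/def2-SVP in the gas phase for the methoxycarbonyloxy member, -6.4 kcal/mol, is lower than that for the methoxymethyl member, -0.9 kcal/mol.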